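`COC(=O)[C:10]1=[CH:3][C@H:11]2[O:1][C:8](=O)[C@@H:6]1[C:4](C)=[CH:7]2`

C6-C8 and C11-O1 are the bonds that have to break in `COC(=O)[C:10]1=[CH:3][C@H:11]2[O:1][C:8](=O)[C@@H:6]1[C:4](C)=[CH:7]2>>COC(=O)[c:10]1[cH:3][cH:11][cH:7][c:4](C)[cH:6]1.O=[C:8]=[O:1]`.

The step drawn here, read from left to right, is a retro-Diels-Alder loss of carbon dioxide from the bicyclic adduct of a 2-pyrone and an alkyne.

What is the molecule on the left? It is a bicycle with bridgehead carbons C6 and C11, joined by three bridges of two atoms each: C10 and C3, double-bonded to each other; C4 and C7, also double-bonded to each other; and C8 and O1. C6 and C11 each carry one hydrogen, and C8 carries a carbonyl oxygen. C10 bears the methyl ester group, and C4 bears a methyl group.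

What stands on the right? There are two molecules. One is a benzene ring carrying the methyl ester group and the methyl group; the ring runs C10, C3, C11, C7, C4, C6, with C6 lying between the ester-bearing C10 and the methyl-bearing C4. The other is carbon dioxide, made up of C8, O1 and the carbonyl oxygen of C8.

Which bonds are new? Between atoms that are apart on the left, none. The new bonding lies in bonds already drawn. C6-C10, C6-C4, C3-C11 and C11-C7 gain double-bond character, C10-C3 and C4-C7 are drawn as bonds of the benzene ring, and O1-C8 rises to a double bond.

One set of geometries, optimised at B3LYP-D3(BJ)/def2-SVP, serves both levels; the energies are electronic, in the gas phase; each reaction energy is taken between the separate, relaxed molecules of the two sides.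

At B3LYP/def2-SVP this step's reaction energy is -51.9 kcal/mol; at B3LYP-D3(BJ)/def2-SVP it is -46.3 kcal/mol; that is a shift of +5.6 kcal/mol.

Among the 367 steps counted for this class, the median shift is +5.7 kcal/mol and eight of ten fall between +5.4 kcal/mol and +6.4 kcal/mol; this step is among those counted and lies inside that span.

As to a further step of the class, the estimate of the reaction energy at B3LYP-D3(BJ)/def2-SVP is the value at B3LYP/def2-SVP plus 5.7 kcal/mol, give or take 0.7 kcal/mol, as far as that span reaches from the median; such a margin covers the move from one level to the other and says nothing of the error left at the second.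

This step by the rule: -51.9 kcal/mol plus 5.7 kcal/mol comes to -46.2 kcal/mol; the calculation at B3LYP-D3(BJ)/def2-SVP has -46.3 kcal/mol, 0.1 kcal/mol away, inside the margin.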